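`C1CC1[N+:1](=[CH2:4])[O-:7].COC[N:2]=[CH2:3]`

The bonds to be made and broken lie among C3, C4, N1, N2 and O7 in `C1CC1[N+:1](=[CH2:4])[O-:7].COC[N:2]=[CH2:3]>>COC[N:2]1[O:7][N:1](C2CC2)[CH2:4][CH2:3]1`. As drawn, from left to right, this step is a 1,3-dipolar cycloaddition of a nitrone to an imine. This way round is one of two ways in which these two partners could add; calculation alone does not settle which way such partners take in an experiment.

The left side holds two separate molecules. The nitrone `[CH2:4]=[N+:1]([O-:7])C1CC1` has a positive formal charge on N1 and a negative formal charge on O7. Its double bond C4-N1 ends in C4, a methylene carbon bearing two hydrogens, and a cyclopropyl group sits on N1. The imine `[CH2:3]=[N:2]COC` has the double bond C3-N2. Here C3 is another methylene carbon, and N2 bears a methoxymethyl group. The right side holds one uncharged molecule, `COC[N:2]1[CH2:3][CH2:4][N:1](C2CC2)[O:7]1`, built on a saturated five-membered ring. Two bonds are new in it. C4-C3 forms between the two methylene carbons, and O7-N2 forms between the oxygen of the nitrone and the nitrogen of the imine. With these two bonds, O7 stands between the two nitrogens of the ring. C4-N1 drops to a single bond, and C3-N2 drops to a single bond. The formal charges on N1 and O7 are gone on the product side, and the cyclopropyl group on N1 and the methoxymethyl group on N2 now stand on ring nitrogens.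

Both reaction energies are taken between the separate, relaxed molecules of the two sides, the reactant side's energy being taken off the product side's; the class is one in which two molecules become one; everything here is at B3LYP-D3(BJ)/def2-SVP in the gas phase, the geometries and harmonic frequencies too; 298.15 K, every species an ideal gas at 1 atm. This step has an electronic reaction energy of -1.1 kcal/mol; in free energy it stands at 15.6 kcal/mol: a correction of +16.7 kcal/mol. +13.9 kcal/mol is the entropy term by itself: two freely moving molecules have become one, which trades translation and rotation for vibration; zero-point energy and thermal enthalpy make up the other +2.8 kcal/mol of the correction. Over 22,021 computed steps of every class in which two molecules become one (up to 28 non-hydrogen atoms), the median correction is +18.1 kcal/mol, four in five from +16.1 kcal/mol to +19.7 kcal/mol; for a similar step of a class not counted here: add 18.1 kcal/mol to its electronic reaction energy; margin 2.0 kcal/mol. That count is mostly of cycloadditions, though, and a whole class of any kind can lie outside its margin, often at about 15 kcal/mol. The 73 steps counted for this class have their median correction at +17.6 kcal/mol, and four in five of the corrections lie between +17.0 kcal/mol and +18.6 kcal/mol; this step's own correction lies under that range. For a further step of the class: add 17.6 kcal/mol to its electronic reaction energy to obtain the one in free energy; margin 1.0 kcal/mol, as far as that range reaches from the median; such a margin covers the correction alone and says nothing of how accurate either reaction energy is. Here the rule by the count of molecules yields 17.0 kcal/mol and the calculation 15.6 kcal/mol: a gap of 1.4 kcal/mol, inside that rule's margin of 2.0 kcal/mol. By the class's median, -1.1 kcal/mol plus 17.6 kcal/mol, the estimate for this step is 16.5 kcal/mol: a gap of 0.9 kcal/mol to the computed 15.6 kcal/mol, inside the class's margin of 1.0 kcal/mol; the nearer estimate is the class's; since the class's margin is the longer side of the class's range, a step beyond the end nearer the median can still lie inside that margin.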